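Which groups sit on or next to the reacting atoms of `CN(C)C(=O)[C:3]1=[CH:8][C@@H:7](C)[O:6][C:2](=O)[CH2:9]1>>CN(C)C(=O)[C:3](/[CH:8]=[CH:7]/C)=[CH2:9].O=[C:2]=[O:6]`?

The reactant `CN(C)C(=O)[C:3]1=[CH:8][C@@H:7](C)[O:6][C:2](=O)[CH2:9]1` has a ring of six members: C3, C8, C7, O6, C2 and C9. C3 carries the dimethylamide group through that group's carbonyl carbon, and a double bond joins C3 to C8. C8 bears one hydrogen. C7, the next ring atom, bears a methyl group and one hydrogen and is a stereocentre. O6 joins C7 to C2, and C2 bears a carbonyl oxygen outside the ring, so O6 and C2 belong to the ester group of the ring. C9 is a methylene carbon between C2 and C3, which places it next to the carbon with the dimethylamide group.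

As drawn, from left to right, this step is a retro-hetero-Diels-Alder loss of carbon dioxide from a 3,6-dihydro-2-pyranone to a diene.

Which bonds are lost? Two bonds of the ring break: C9-C2 and C7-O6. The two atoms O6 and C2 leave the ring as one unit, still joined to each other. No new bond forms between atoms that were apart in the reactant, and the ring is gone from both products.

What happens to the four carbons left behind? C9-C3 rises to a double bond, and C8-C7 rises to a double bond. C3-C8 drops to a single bond. The chain C9, C3, C8, C7 is the carbon frame of the diene `CN(C)C(=O)[C:3](/[CH:8]=[CH:7]/C)=[CH2:9]`.

What happens to the unit that leaves? O6-C2 rises to a double bond. C2 already holds its carbonyl oxygen, so it ends with two double bonds to oxygen in `O=[C:2]=[O:6]`.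

Where do the groups stand in the diene? The dimethylamide group stays on C3, an inner carbon of the chain. C9 is now a methylene end with its two hydrogens. C8 keeps its one hydrogen. C7 keeps its methyl group and its hydrogen, and with O6 gone it has three neighbours and is a stereocentre no longer. No hydrogen moves between atoms in this step.

What does the path from the saddle point down to both ends give for C9-C2 and C7-O6?

At B3LYP-D3(BJ)/def2-SVP in the gas phase: electronic energies, counted from the minimum at the reactant end of the path; a bond's progress is the share made of its change in Wiberg bond order between the path's two ends. The step has a barrier of 33.1 kcal/mol and a reaction energy of +0.9 kcal/mol. The saddle point in numbers: C9-C2 1.72 Å (bond order 0.67) and C7-O6 2.26 Å (bond order 0.24). At the saddle point the two breaking bonds have come 52% of their way on the mean; its class, 409 steps computed alike, has a median of 53%, with eight of ten from 50% to 56%: this step lies inside that span. Cut in two at their median reaction energy, -0.4 kcal/mol, these steps stand so: the half with the lower reaction energies has its saddle points at a median of 53%, the other half at 54%: within a point of each other: in this class the two halves do not part; this step is of the half with the higher reaction energies. Its class beside two others computed alike, in the order of their median reaction energies; each gives that median and the median of how far the bonds have come at the saddle points: a diimide reduction of an alkyne, 67 steps: -89.5 kcal/mol, 15%; a [2+2] cycloaddition of two ketenes to a cyclobutane-1,3-dione, 68 steps: -27.8 kcal/mol, 39%; this step's class, 409 steps: -0.4 kcal/mol, 53%. In 0 of every 100 steps of this step's class the bond that stands in C9-C2's place is further along at the saddle point than the one in C7-O6's, in 100 the other way round; in 0 the two are level or no call can be made; in this step C7-O6 is the further along. Eight of ten or more of the steps of this step's class keep within 3 points of its median; allow for as much on a next step of the class.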